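Look at the ring before anything else. The reactant `CO[C@H:4]1[CH2:3][CH2:9][C@H:7]1C` is a ring of four carbon atoms. C4 carries the methoxy group, and its neighbour C7 carries a methyl group. The other two ring atoms, C3 and C9, are plain methylene groups. The products are `C=COC` and `C=CC`, two alkenes.

Which bonds have to change? Read it off the drawing. C4-C7 breaks, and so the link between the two substituted carbons is lost. C3-C9 breaks, the link between the two methylene groups. What is left of the ring is two pairs of atoms. C4-C3 rises to a double bond in the piece that keeps the methoxy group. C9-C7 rises to a double bond in the piece that keeps the methyl group.

What would you expect from the structures alone? A forecaster who saw no number thought that a ring like this should open unevenly. It reasoned that stretching the bond between the two substituted carbons would put radical character on atoms whose substituents could help carry it. The forecaster argued that the methylene carbons would have no such help. It therefore expected C4-C7 to change before C3-C9, with the second bond giving way only beyond the top of the path, so that the path would run in two stages through one transition state. The forecaster judged that the transition state would be central, since one bond should be largely gone there and the other untouched. On the height, the forecaster reasoned that the substituents should ease the opening, yet that swapping two single bonds for two pi bonds would stay costly.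

Now walk the path from the reactant end. Two conventions come with us: barriers are counted from the minimum at the reactant end of the path; unless something else is named they are given in electronic energy, in the gas phase, at B3LYP-D3(BJ)/def2-SVP, and the bond orders are of Wiberg's kind, in the IAO basis and the charges are IAO charges.

Where do the two breaking bonds stand near the start of the stretch? Keep your eye on both cross-ring distances: at 6% of the stretch of the path in which the bonds change the electronic energy at B3LYP-D3(BJ)/def2-SVP in the gas phase is 31.4 kcal/mol above the minimum at the reactant end of the path, with C4-C7 at 1.77 Å (bond order 0.89), C3-C9 at 1.82 Å (0.95).

Next, ask how high the top of the path is. For the saddle point the calculation gives a barrier of 88.6 kcal/mol in electronic energy above the minimum at the reactant end of the path at B3LYP-D3(BJ)/def2-SVP in the gas phase. On the same geometry, the second method returns a barrier of 93.6 kcal/mol in electronic energy above the minimum at the reactant end of the path at ωB97M-V/def2-TZVP//B3LYP-D3(BJ)/def2-SVP in the gas phase. As for the height, the blind forecast of 57.0 kcal/mol for the barrier in electronic energy above the minimum at the reactant end of the path at B3LYP-D3(BJ)/def2-SVP in the gas phase came out 31.6 kcal/mol too low.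

Where on the path is that top? The transition state lies at 81% of the stretch of the path in which the bonds change. On its position, then: the blind forecast that the transition state would be central does not hold: judged by how far the bond changes have come, the transition state is late.

And the two breaking bonds at that top, how do they compare? In the optimised structure, at the transition state, C4-C7 and C3-C9 are about equally far along. The blind forecast that C4-C7 would change before C3-C9 along the path stays open: the calculation does not settle it. Regarding the profile of the path, the forecast that the path would run in two stages does not hold: the path runs in one stage.

Finally, step past the top and look once again at the two distances across what used to be the ring: at 94% of the stretch of the path in which the bonds change the electronic energy at B3LYP-D3(BJ)/def2-SVP in the gas phase is 82.0 kcal/mol above the minimum at the reactant end of the path, with C4-C7 at 2.26 Å (bond order 0.07), C3-C9 at 2.23 Å (0.09).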